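Note to self: read the drawing before touching any energy. Take the difluoromethyl member as the sample, `C/C=C(/OB(C)C)C(F)F`, labelled `C/[CH:9]=[C:6](\C(F)F)[O:1][B:5](C)C`. C6 is double-bonded to C9 and carries O1 and the difluoromethyl group. C9 carries one hydrogen and a methyl group. O1 links C6 to B5, and B5 holds two methyl groups. The partner is `[CH2:2]=[O:8]`, with C2 double-bonded to O8 and two hydrogens on C2. All five members share this partner, the methyl group on C9 and the two methyl groups on B5.

The whole reaction as drawn: `C/[CH:9]=[C:6](\C(F)F)[O:1][B:5](C)C.[CH2:2]=[O:8]>>C[C@@H:9]([C:6](C(F)F)=[O:1])[CH2:2][O:8][B:5](C)C`. In every member C9-C2 forms, B5-O8 forms and O1-B5 breaks, all in the same step. Along with these, C6-O1 rises to a double bond, C9-C6 drops to a single bond and O8-C2 drops to a single bond. The drawn product `C[B:5](C)[O:8][CH2:2][C@@H:9](C)[C:6](=[O:1])C(F)F` has O1 as a carbonyl oxygen on C6, C9 joined to C2, and B5 bonded to O8. The reacting atoms form a ring of six atoms: O1, B5, O8, C2, C9 and C6.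

What varies is the group on C6. The methyl member starts from `C/[CH:9]=[C:6](\C)[O:1][B:5](C)C`, the ethyl member from `C/[CH:9]=[C:6](\CC)[O:1][B:5](C)C`, the trifluoromethyl member from `C/[CH:9]=[C:6](/[O:1][B:5](C)C)C(F)(F)F` and the cyano member from `C/[CH:9]=[C:6](\C#N)[O:1][B:5](C)C`. This group stands outside the ring, bonded to the ring atom C6, and none of its own bonds is among those that form or break. In each member it joins C6 through a carbon atom, which sits two bonds from C9 and two bonds from O1. As drawn, there are three kinds. The methyl and ethyl groups hold carbon and hydrogen alone. The difluoromethyl and trifluoromethyl groups carry two and three fluorine atoms on the carbon attached to C6. The cyano group has that carbon triple-bonded to nitrogen.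

The forecaster reasoned that the group on C6 would act electronically and would set how readily C9 could push density into C2. It reasoned that alkyl groups would donate weakly and make C9 the best nucleophile, so the ethyl and methyl members should have the lowest barriers. The ethyl member was thought to come marginally below the methyl member because ethyl should be the slightly better donor. The forecaster expected that the difluoromethyl group would pull density away less than the trifluoromethyl group, so the difluoromethyl barrier should come below the trifluoromethyl one. The forecaster argued that the cyano group would deactivate C9 most of all because it would both withdraw density and spread the charge onto nitrogen, though the second reason is mistaken: resonance shares the enolate-like charge between O1 and C9 and does not carry it into a group on the middle atom, C6. It judged that the cyano member should have the highest barrier of the five.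

Now the energies: barriers are counted from the separated molecules; unless something else is named they are given in electronic energy, in the gas phase, at ωB97M-V/def2-TZVP//B3LYP-D3(BJ)/def2-SVP. The blind forecast that the barriers would rise in the order the ethyl member, the methyl member, the difluoromethyl member, the trifluoromethyl member and the cyano member holds as far as the calculation tells them apart: in rising order of the barrier in electronic energy above the separated molecules at ωB97M-V/def2-TZVP//B3LYP-D3(BJ)/def2-SVP in the gas phase: the difluoromethyl member, 1.2 kcal/mol, and the methyl member, 2.0 kcal/mol, and the ethyl member, 2.1 kcal/mol, about the same; the trifluoromethyl member, 3.2 kcal/mol; the cyano member, 5.3 kcal/mol. The gap across the series comes to a range of 4.1 kcal/mol between the lowest and the highest value of the barrier in electronic energy above the separated molecules at ωB97M-V/def2-TZVP//B3LYP-D3(BJ)/def2-SVP in the gas phase in the series. Set beside it is a range of 2.9 kcal/mol between the lowest and the highest value of the barrier in electronic energy above the separated molecules at B3LYP-D3(BJ)/def2-SVP in the gas phase in the series.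

Now the reaction energies. In rising order of the reaction energy in electronic energy between the separate, relaxed molecules of the two sides at ωB97M-V/def2-TZVP//B3LYP-D3(BJ)/def2-SVP in the gas phase: the ethyl member, -36.4 kcal/mol, and the methyl member, -35.5 kcal/mol, about the same; the difluoromethyl member, -32.6 kcal/mol, and the trifluoromethyl member, -31.9 kcal/mol, about the same; the cyano member, -28.5 kcal/mol. Does the reaction energy go along with the barrier here? Among the five members, in every pair that differs in both, the lower barrier in electronic energy above the separated molecules at ωB97M-V/def2-TZVP//B3LYP-D3(BJ)/def2-SVP in the gas phase goes with the lower reaction energy between the separate, relaxed molecules of the two sides; in one further pair the barrier differs though the reaction energy does not.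

On to the transition state. Throughout, by bond order is meant the Wiberg bond order in the IAO basis, by charge the IAO charge, at B3LYP-D3(BJ)/def2-SVP. Start with C9. In rising order of the charge on C9 at the transition state: the ethyl member, -0.25 e, and the methyl member, -0.25 e, about the same; the difluoromethyl member, -0.21 e, and the trifluoromethyl member, -0.21 e, and the cyano member, -0.19 e, about the same. Does the charge on C9 at the transition state go along with the barrier? Among the five members, in every pair that differs in both, the lower barrier in electronic energy above the separated molecules at ωB97M-V/def2-TZVP//B3LYP-D3(BJ)/def2-SVP in the gas phase goes with the more negative charge on C9 at the transition state; in three further pairs the barrier differs though that charge does not.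

O1 comes next. The calculation has a charge of -0.37 e on O1 at the transition state of the difluoromethyl member, a charge of -0.38 e on O1 at the transition state of the methyl member and a charge of -0.38 e on O1 at the transition state of the ethyl member. Beside these stand a charge of -0.35 e on O1 at the transition state of the trifluoromethyl member and a charge of -0.34 e on O1 at the transition state of the cyano member. Does the charge on O1 go along with the barrier? Among the five members, in every pair that differs in both, the lower barrier in electronic energy above the separated molecules at ωB97M-V/def2-TZVP//B3LYP-D3(BJ)/def2-SVP in the gas phase goes with the more negative charge on O1 at the transition state; in two further pairs the barrier differs though that charge does not.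

Now the bonds themselves. The transition state is early in all five members. On average the three forming and breaking bonds stand at 28% of their change in bond order at the transition state of the difluoromethyl member, and on average the three forming and breaking bonds stand at 25% of their change in bond order at the transition state of the methyl member. On average the three forming and breaking bonds stand at 26% of their change in bond order at the transition state of the ethyl member, and on average the three forming and breaking bonds stand at 31% of their change in bond order at the transition state of the trifluoromethyl member. On average the three forming and breaking bonds stand at 36% of their change in bond order at the transition state of the cyano member.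

How evenly the bonds change is the next thing to look at. In rising order of the synchronicity at the transition state: the difluoromethyl member, 0.70, and the ethyl member, 0.71, and the methyl member, 0.71, and the trifluoromethyl member, 0.73, about the same; the cyano member, 0.79.

Last, bond by bond. At the transition state of the difluoromethyl member, B5-O8 is further along than C9-C2, and at the transition state of the difluoromethyl member, O1-B5 is less advanced than B5-O8. At the transition state of the methyl member, C9-C2 is less advanced than B5-O8, and at the transition state of the ethyl member, B5-O8 is further along than C9-C2. At the transition state of the trifluoromethyl member, C9-C2 is less advanced than B5-O8, and at the transition state of the trifluoromethyl member, O1-B5 is less advanced than B5-O8. At the transition state of the cyano member, B5-O8 is further along than C9-C2, and at the transition state of the cyano member, O1-B5 is less advanced than B5-O8.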